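`C[C:7](Cl)=[CH2:3].O=[N+]([O-])c1cccc([C:2](=[O:4])[O:6][OH:10])c1>>C[C@:7]1(Cl)[CH2:3][O:10]1.O=[N+]([O-])c1cccc([C:2]([OH:4])=[O:6])c1`

`C[C:7](Cl)=[CH2:3].Clc1ccc([C:2](=[O:4])[O:6][OH:10])cc1>>C[C@@:7]1(Cl)[CH2:3][O:10]1.Clc1ccc([C:2]([OH:4])=[O:6])cc1`

The two reactions drawn here belong to one class: read from left to right, each is an epoxidation of an alkene by a peracid (the Prilezhaev reaction).

The 3-nitrophenyl member and the 4-chlorophenyl member start from the same small alkene: C3 is a bare methylene end, double-bonded to C7, and C7 carries a chlorine and a methyl group. Each member's oxidant is a peracid on an aromatic ring: C2 is double-bonded to O4 and single-bonded to O6, O6 is joined to O10, and O10 holds H10.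

The bond changes are identical in the two members. O10 is the oxygen handed over to the alkene: C3-O10 and C7-O10 form, and O10-O6 breaks. O10-H10 breaks as well and H10-O4 forms, so the hydrogen ends up on the old carbonyl oxygen. On the alkene side, C3-C7 drops to a single bond. On the acid side, C2-O4 drops to a single bond and O6-C2 rises to a double bond.

One group differs: the ring of the 3-nitrophenyl member bears a nitro group, and the ring of the 4-chlorophenyl member bears a chlorine. Neither sits on a reacting atom or next to one. A ring carbon links each ring to C2, and counted from that carbon, the nitro group stands at the meta position and the ring chlorine at the para position.

Each member gives an epoxide, a three-membered ring of C3, C7 and O10 with the chlorine and methyl group still on C7. The other product is a carboxylic acid on the member's own substituted ring, with O6 as its carbonyl oxygen and the former H10 on O4.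

All barriers here come from one level, B3LYP-D3(BJ)/def2-SVP, in the gas phase; at 1.0 kcal/mol or less a gap counts as too close to call; each structure is optimised at B3LYP-D3(BJ)/def2-SVP, and the harmonic frequencies are computed on it at the same level; a barrier means, for both members, the height above the separated molecules; for the free energies every molecule counts as an ideal gas at 1 atm and 298.15 K; from two separated molecules a barrier in free energy also counts the free motion that is lost when the two move as one at the saddle point, which the electronic energy leaves out.

The barriers in electronic energy are 11.4 kcal/mol for the 3-nitrophenyl member and 13.0 kcal/mol for the 4-chlorophenyl member; the 3-nitrophenyl member's is the lower by 1.6 kcal/mol.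

In free energy, the 3-nitrophenyl member has a barrier of 22.2 kcal/mol and the 4-chlorophenyl member one of 23.8 kcal/mol, a gap of 1.6 kcal/mol with the 3-nitrophenyl member as the lower.

From electronic energy to free energy the 3-nitrophenyl member's barrier moves by +10.8 kcal/mol and the 4-chlorophenyl member's by +10.8 kcal/mol: taken as the 4-chlorophenyl member's barrier less the 3-nitrophenyl member's, the gap is +1.6 kcal/mol before the change and after, no move to the tenth.

Taking the counted pairs of the class together, 551 pairs of 404 reactions, 10.9 kcal/mol is the median size of a barrier's move and 0.3 kcal/mol that of a gap's; eight of ten gaps move by 0.8 kcal/mol or less; where the gap is called in electronic energy, in 390 pairs, the order holds in free energy in 361, turns in none and is too close to call in 29; this pair is among those counted.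

Where a further pair of the class comes in, the estimate of the gap in free energy is the gap in electronic energy, to within 0.8 kcal/mol in eight cases of ten; a single barrier is another matter: its median move, 10.9 kcal/mol, is at least twice the gap's, 0.3 kcal/mol; what is counted is how the change of the kind of energy carries through a pair, not the error of the harmonic treatment.

With 0.0 kcal/mol, the move of this pair's gap lies within the 0.8 kcal/mol that eight of ten keep; and the order stands: the lower barrier is the 3-nitrophenyl member's in electronic energy and in free energy.

How often such an estimate holds was counted on some computed cases of the class; for further cases it may hold less often.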